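What sits on and beside the reacting atoms, as drawn? The reaction under scrutiny is `COC(=O)O[C:5]1=[CH:6][CH:8]=[CH:2][C@@H:7]1[SiH:3](C)C>>COC(=O)O[C:5]1=[CH:7][C@@H:2]([SiH:3](C)C)[CH:8]=[CH:6]1`. Si3 carries two methyl groups and one hydrogen, and in the reactant it stands on the saturated ring carbon C7. C7 has two ring neighbours: C5, which bears the methyl carbonate through an oxygen, and C2, which bears a hydrogen. In the product, Si3 stands on C2, and the carbonate stays on C5. So Si3-C2 forms and Si3-C7 breaks. C7-C5 and C8-C6 each rise to a double bond, while C2-C8 and C6-C5 each drop to a single bond.

The step drawn here, read from left to right, is a [1,5]-sigmatropic shift of a silyl group around a cyclopentadiene ring.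

How high is this step, and where does it end? From the structures alone, one has only reasoning to go on. The forecaster reasoned that silicon makes a good migrating group. Its long, polarizable bonds should let it bridge both ends of the diene. The carbonate on C5 should touch the barrier only slightly. The forecaster reasoned that reactant and product were isomers with the same ring, the same diene and the same substituents. The product should then lie slightly below the reactant, with the silyl group moved away from the carbonate.

Before any number is trusted, what exactly is being counted? Barriers are counted from the minimum at the reactant end of the path; unless something else is named they are given in electronic energy, in the gas phase, at ωB97M-V/def2-TZVP//B3LYP-D3(BJ)/def2-SVP. The calculation finds a barrier in electronic energy above the minimum at the reactant end of the path at ωB97M-V/def2-TZVP//B3LYP-D3(BJ)/def2-SVP in the gas phase that comes to 13.5 kcal/mol. The blind forecast of 14.0 kcal/mol for the barrier in electronic energy above the minimum at the reactant end of the path at ωB97M-V/def2-TZVP//B3LYP-D3(BJ)/def2-SVP in the gas phase came out 0.5 kcal/mol too high, which counts as a hit.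

Is that bare figure the whole answer? Vibrations have to be asked about next, and the zero-point correction brings a barrier in electronic energy with zero-point energy above the minimum at the reactant end of the path at ωB97M-V/def2-TZVP//B3LYP-D3(BJ)/def2-SVP in the gas phase that comes to 13.2 kcal/mol. The enthalpy profile shows a barrier in enthalpy above the minimum at the reactant end of the path at ωB97M-V/def2-TZVP//B3LYP-D3(BJ)/def2-SVP in the gas phase that comes to 12.8 kcal/mol. Going from electronic energy to enthalpy at B3LYP-D3(BJ)/def2-SVP in the gas phase moves the barrier, counted from the minimum at the reactant end of the path, by 0.7 kcal/mol, which counts as about the same.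

The free energy of activation is the difference in Gibbs free energy between the saddle point and the reactant minimum, the quantity that enters a rate expression. Its profile holds a barrier in free energy (harmonic, 1 atm) above the minimum at the reactant end of the path at ωB97M-V/def2-TZVP//B3LYP-D3(BJ)/def2-SVP in the gas phase that comes to 13.6 kcal/mol. What of the low modes, the least trustworthy part of a harmonic treatment? Their separate handling yields a barrier in free energy (low modes after Grimme, 1 atm) above the minimum at the reactant end of the path at ωB97M-V/def2-TZVP//B3LYP-D3(BJ)/def2-SVP in the gas phase that comes to 13.6 kcal/mol. And the standard state? The other choice carries a barrier in free energy (harmonic, 1 M) above the minimum at the reactant end of the path at ωB97M-V/def2-TZVP//B3LYP-D3(BJ)/def2-SVP in the gas phase that comes to 13.6 kcal/mol. With both choices made, the profile has a barrier in free energy (low modes after Grimme, 1 M) above the minimum at the reactant end of the path at ωB97M-V/def2-TZVP//B3LYP-D3(BJ)/def2-SVP in the gas phase that comes to 13.6 kcal/mol.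

Where does the step lead? The geometry level reports a reaction energy in electronic energy between the minima at the two ends of the path at B3LYP-D3(BJ)/def2-SVP in the gas phase that comes to 0.4 kcal/mol. The final level reports a reaction energy in electronic energy between the minima at the two ends of the path at ωB97M-V/def2-TZVP//B3LYP-D3(BJ)/def2-SVP in the gas phase that comes to -0.1 kcal/mol. As for the balance between the two ends, the blind forecast of -1.5 kcal/mol for the reaction energy in electronic energy between the minima at the two ends of the path at ωB97M-V/def2-TZVP//B3LYP-D3(BJ)/def2-SVP in the gas phase came out 1.4 kcal/mol too low, which counts as a hit.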